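Which nitrogen of the azide ends up on the substituted carbon of the alkene? I have two molecules on the drawing: `CS(=O)(=O)[N:5]=[N+:2]=[N-:6]` and `N#CC[CH:8]=[CH2:1]`. In the azide, N5 carries the methanesulfonyl group, N2 sits in the middle of the chain, and N6 is the bare terminal nitrogen. In the alkene, C8 carries the arm that ends in the cyano group, and C1 is the methylene end. The two ends of the azide can join the two ends of the double bond in two ways, and each way closes a five-membered ring.

One way is the substituted carbon at terminal nitrogen path, `CS(=O)(=O)[N:5]=[N+:2]=[N-:6].N#CC[CH:8]=[CH2:1]>>CS(=O)(=O)[N:5]1[N:2]=[N:6][C@@H:8](CC#N)[CH2:1]1`. Its new bonds are N5-C1 and N6-C8. The carbon with the arm ends up bonded to N6. The other way is the substituted carbon at substituted nitrogen path, `CS(=O)(=O)[N:5]=[N+:2]=[N-:6].N#CC[CH:8]=[CH2:1]>>CS(=O)(=O)[N:5]1[N:2]=[N:6][CH2:1][C@H:8]1CC#N`. Its new bonds are N5-C8 and N6-C1. The carbon with the arm ends up bonded to N5, the nitrogen that holds the sulfonyl group. On both paths C1-C8 drops to a single bond and N5-N2 drops to a single bond. Same atoms, same ring size, two different products.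

Three things stay open. How long are the new bonds at each transition state? How high is each barrier? What do the atoms of the new ring carry in charge at that point?

Charges are IAO charges and bond orders are Wiberg bond orders in the IAO basis, at B3LYP-D3(BJ)/def2-SVP. The transition state is early in both paths. On the path that joins C8 to N6, N6-C8 at the transition state of the substituted carbon at terminal nitrogen path, 2.19 Å, is longer than N5-C1, 2.12 Å. On the path that joins C8 to N5, N5-C8 at the transition state of the substituted carbon at substituted nitrogen path, 2.21 Å, is longer than N6-C1, 2.10 Å.

Now the barriers. The level is ωB97M-V/def2-TZVP//B3LYP-D3(BJ)/def2-SVP in the gas phase, the energies are given in electronic energy and a barrier is counted from the separated molecules, unless something else is named. Set side by side, from the substituted carbon at substituted nitrogen path to the substituted carbon at terminal nitrogen path the barrier in electronic energy above the separated molecules at ωB97M-V/def2-TZVP//B3LYP-D3(BJ)/def2-SVP in the gas phase goes down by 1.4 kcal/mol, from 19.7 kcal/mol to 18.3 kcal/mol. On those two barriers, the substituted carbon at terminal nitrogen path is favoured over the substituted carbon at substituted nitrogen path, of the paths computed. Alongside that pair, the barrier in electronic energy above the separated molecules at B3LYP-D3(BJ)/def2-SVP in the gas phase on the substituted carbon at substituted nitrogen path, 11.7 kcal/mol, is higher than that on the substituted carbon at terminal nitrogen path, 10.6 kcal/mol. For the two ring products, the reaction energy in electronic energy between the separate, relaxed molecules of the two sides at ωB97M-V/def2-TZVP//B3LYP-D3(BJ)/def2-SVP in the gas phase on the substituted carbon at substituted nitrogen path, -31.0 kcal/mol, and that on the substituted carbon at terminal nitrogen path, -30.2 kcal/mol, are about the same.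

Back to the transition states and their charges. The alkene carbons carry -0.23 e on C1 at the transition state of the substituted carbon at terminal nitrogen path and -0.14 e on C8. The same two carbons carry -0.06 e on C8 at the transition state of the substituted carbon at substituted nitrogen path and -0.28 e on C1. The nitrogen that holds the sulfonyl group comes next: the charge on N5 at the transition state of the substituted carbon at substituted nitrogen path, -0.48 e, is more negative than that at the transition state of the substituted carbon at terminal nitrogen path, -0.43 e. For the bare terminal nitrogen, the charge on N6 at the transition state of the substituted carbon at terminal nitrogen path, -0.15 e, is more negative than that at the transition state of the substituted carbon at substituted nitrogen path, -0.10 e. Does the charge on N6 go along with the barrier here?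

In this pair the lower barrier in electronic energy above the separated molecules at ωB97M-V/def2-TZVP//B3LYP-D3(BJ)/def2-SVP in the gas phase goes with the more negative charge on N6 at the transition state.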